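`CC(C)/[C:3](=[CH:1]/[CH-:7][N+:5](C)=[CH2:8])[CH3:4]`

As drawn, an isopropyl group stands on C3, next to the reacting methyl carbon C4, and a methyl group stands on N5, next to the reacting methylene carbon C8: `CC(C)/[C:3](=[CH:1]/[CH-:7][N+:5](C)=[CH2:8])[CH3:4]>>CC(C)[C:3](/[CH:1]=[CH:7]\[N:5](C)[CH3:8])=[CH2:4]`. The step drawn here, read from left to right, is a [1,6] shift of hydrogen from a methyl group, cis to the dipole on the far carbon of the vinyl group, to the methylene end of a vinyl azomethine ylide, giving an N-methyl-1-aminodiene. The reactant, `[CH2:8]=[N+:5](C)[CH-:7]/[CH:1]=[C:3](\[CH3:4])C(C)C`, is an overall neutral molecule with two formal charges, a negative one on C7 and a positive one on N5. The product, `[CH2:4]=[C:3](/[CH:1]=[CH:7]\[N:5](C)[CH3:8])C(C)C`, is an uncharged tertiary amine, with N5 attached to the diene that runs from C4 to C7. H4 is the atom that changes partners. The H4-C4 bond breaks, and H4-C8 is the new bond. C4 is a methyl carbon in the reactant and a methylene end in the product, while C8 is a methylene end in the reactant and a methyl carbon on N5 in the product. In the same step, C4-C3 rises to a double bond, C3-C1 drops to a single bond, C1-C7 rises to a double bond, and N5-C8 drops to a single bond. The formal charges on C7 and N5 are gone on the product side. Across the C1-C7 double bond of the product, C3 and N5 stand cis as drawn. For both reaction energies the reactant side's energy is taken off the product side's: a difference between the reactant and the product, each at its lowest located minimum; energies, geometries and harmonic frequencies alike come from B3LYP-D3(BJ)/def2-SVP, gas phase; the class is one in which one molecule becomes another. This step's reaction energy is -20.5 kcal/mol in electronic energy and -19.5 kcal/mol with zero-point energy: a correction of +1.0 kcal/mol. Zero-point energy is what vibrations hold even at absolute zero, and the correction is its change from the reactant side to the product side; the number of molecules stays the same, so no free motion is traded for vibration: the correction comes from vibrations that have grown stiffer or softer. Over 17,607 computed steps of every class in which one molecule becomes another (up to 26 non-hydrogen atoms), 0.0 kcal/mol is the median correction, and from -0.9 kcal/mol to +1.9 kcal/mol lie four in five; a step of an unknown class can go by the rule by the count of molecules: its electronic reaction energy alone, with a margin of 1.9 kcal/mol. Counting this class alone, 127 steps give a median correction of +1.0 kcal/mol, four in five between +0.6 kcal/mol and +1.6 kcal/mol; the step told here stands inside that range. The class's own rule puts the reaction energy with zero-point energy of a further step of the class at its electronic reaction energy plus 1.0 kcal/mol, margin 0.6 kcal/mol, that range's farthest reach from its median, which covers at least four in five of the counted steps; such a margin covers the correction alone and says nothing of how accurate either reaction energy is; 0.6 kcal/mol on a median correction of 1.0 kcal/mol: more than half: what the class adds for a further step is the direction of the correction more than a number. This step by the count of molecules: -20.5 kcal/mol unchanged, against -19.5 kcal/mol from the calculation, a gap of 1.0 kcal/mol, inside the count's margin of 1.9 kcal/mol. The class's rule on this step: -20.5 kcal/mol plus 1.0 kcal/mol gives -19.5 kcal/mol, which is the computed value to the tenth; the nearer estimate is the class's.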